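In `Brc1ccc(/[CH:9]=[CH:7]/[CH2:2][O:8][C:6]#[N:3])cc1>>Brc1ccc([C@@H:9]([N:3]=[C:6]=[O:8])[CH:7]=[CH2:2])cc1`, N3-C9 forms. In the same step, O8-C2 breaks. The step drawn here, read from left to right, is a [3,3]-sigmatropic rearrangement of an allylic cyanate or thiocyanate to an isocyanate or isothiocyanate. The reactant `[N:3]#[C:6][O:8][CH2:2]/[CH:7]=[CH:9]/c1ccc(Br)cc1` is an allylic cyanate. Its allyl chain runs C2, C7, C9: C2 is a methylene carbon bearing O8, C7 carries one hydrogen, and C9 carries one hydrogen and a benzene ring. The C7-C9 double bond is drawn trans. O8 links C2 to C6, and C6 is bound to N3 by a triple bond, which makes N3 the terminal atom of the cyanate group, with no substituent. On the six-membered benzene ring, a bromine atom stands para to the chain. N3 and C9 share no bond in the reactant; they are the two ends of the chain N3, C6, O8, C2, C7, C9. At the saddle point these six reacting atoms form a ring. As O8-C2 breaks, C6-O8 rises to a double bond and N3-C6 drops to a double bond. In the allyl chain, C2-C7 rises to a double bond and C7-C9 drops to a single bond. The benzene ring and its bromine atom are the same in both structures. The product `[CH2:2]=[CH:7][C@H:9]([N:3]=[C:6]=[O:8])c1ccc(Br)cc1` is an isocyanate whose nitrogen, N3, is now bound to C9. C2 is now the terminal methylene of a new vinyl group, and C9 bears four different substituents: hydrogen, the bromophenyl ring, N3 and C7. C9 is thereby a stereocentre, which the reactant does not have. Gas phase, electronic energies, barriers from the reactant at its lowest located minimum; the geometries come from B3LYP-D3(BJ)/def2-SVP. -2.7 kcal/mol: by so much this step's barrier moves from M06-2X/def2-TZVP, 20.7 kcal/mol, to ωB97M-V/def2-TZVP, 18.0 kcal/mol. Eight of ten of the 165 steps of its class computed alike show a move between -2.8 kcal/mol and -1.1 kcal/mol, with a median of -2.2 kcal/mol: this step lies inside that span. A next step of this class computed alike: its barrier at M06-2X/def2-TZVP plus the class's median, give or take 1.1 kcal/mol, is what to expect at ωB97M-V/def2-TZVP: it held in eight of ten or more of these steps. On this step itself 20.7 kcal/mol with the median added gives 18.5 kcal/mol, 0.5 kcal/mol from the 18.0 kcal/mol at ωB97M-V/def2-TZVP: within that allowance; without the median added the miss is 2.7 kcal/mol; this step is one of the 165 steps counted.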